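Start with what sits on the reacting atoms, and keep the drawn reaction in front of you: `O=[C:8]=[CH:9]F.FC(F)(F)[CH:5]=[O:3]>>O=[C:8]1[C@@H:9](F)[C@@H:5](C(F)(F)F)[O:3]1`. As drawn, from left to right, this step is a [2+2] cycloaddition of a ketene with a carbonyl compound to a beta-lactone.

What stands on the ketene `O=[C:8]=[CH:9]F`? Its central carbon, C8, carries the ketene oxygen and has a double bond to C9, and C9 carries one fluorine atom and one hydrogen atom. And the carbonyl compound `FC(F)(F)[CH:5]=[O:3]`? Its carbon, C5, carries one hydrogen atom and the trifluoromethyl group, and it has a double bond to O3. You can see at once that one fluorine stands directly on C9, whereas the three fluorine atoms of the carbonyl compound stand on the carbon next to C5.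

Which bonds change? Two bonds form. The new bond C9-C5 joins the carbon that bears fluorine to the carbon that bears the trifluoromethyl group, and the new bond C8-O3 joins the central ketene carbon to the carbonyl oxygen. Two bonds drawn double change as well: C9-C8 drops to a single bond, and C5-O3 drops to a single bond. Every atom of both molecules stays in the product, and no bond to a fluorine or hydrogen atom changes.

What is new in the product `O=[C:8]1[O:3][C@H:5](C(F)(F)F)[C@@H:9]1F`? It has a four-membered ring of C8, C9, C5 and O3, in which C8 bears the carbonyl oxygen. C9 now bears fluorine and hydrogen, C5 bears the trifluoromethyl group and hydrogen, and the structure as drawn defines the configuration at both.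

Barriers from the separated molecules, in electronic energy, in the gas phase, on geometries optimised at B3LYP-D3(BJ)/def2-SVP. 8.1 kcal/mol at B3LYP-D3(BJ)/def2-SVP, 11.7 kcal/mol at ωB97M-V/def2-TZVP: this step's barrier moves by +3.6 kcal/mol between the two. Eight of ten of the 357 steps of its class computed alike show a move between +3.5 kcal/mol and +6.6 kcal/mol, with a median of +4.8 kcal/mol: this step lies inside that span. For a next step of this class computed alike: add the class's median to the barrier at B3LYP-D3(BJ)/def2-SVP and allow for 1.8 kcal/mol: so near the sum came to the barrier at ωB97M-V/def2-TZVP in eight of ten or more of these steps. This step's own sum, 12.9 kcal/mol, misses its barrier at ωB97M-V/def2-TZVP by 1.2 kcal/mol: within the allowance.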